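What did the forecaster have to go on? Only the drawn structures, the list of bonds that change, and the questions to be answered; no energy, no length, no bond order. The reaction is `C[C:8](OO)([OH:5])[CH:1](C)C>>C[C:8](OO)=[O:5].C[CH2:1]C`. In the reactant `C[CH:1](C)[C:8](C)([OH:5])OO`, C8 carries a methyl group, a hydroperoxy group, the hydroxyl oxygen O5 with its hydrogen H5, and the isopropyl carbon C1. On the product side stand `CC(=O)OO` and `CCC`.

Which bonds must change between these pictures? C1-H5 forms, H5-O5 breaks and C1-C8 breaks. C8-O5, drawn single in the reactant, rises to a double bond in the product. The reacting atoms C8, O5, H5 and C1 make a ring of four atoms at the transition state.

How high did the forecaster put the barrier? The forecaster reasoned that a saturated carbon has no lone pair with which to accept a hydrogen. It reasoned that a ring this small adds to the cost, and it expected a very high barrier for losing an alkane from an alcohol in this manner. The forecaster thought that a secondary isopropyl group would leave more readily than a methyl group. It expected the hydroperoxy oxygen on C8 to stabilise the developing carbonyl, so the guessed barrier should sit toward the bottom of its range.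

What lengths did it picture? The forecaster argued that C1 would take up H5 only once the carbon-carbon bond was largely broken, so it expected C1-C8 to be strongly stretched. The forecaster reasoned that H5-O5 should then be stretched only moderately.

Where did it place the transition state? The forecaster judged that carbon-carbon cleavage would be advanced and that the hydrogen transfer would be less so. Weighing the two, it guessed a central transition state.

Bond orders (Wiberg, IAO basis) and IAO charges are ours, at B3LYP-D3(BJ)/def2-SVP on the geometries of the RGD1 data set. The saddle point and the energies are that set's own: electronic energies at B3LYP-D3/TZVP in the gas phase, each side as the set optimised it, each molecule on its own. The set assigned the saddle point to this reaction with a trained classifier, and it reports no path followed from it at a DFT level.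

How long is the breaking carbon-carbon bond? The optimised saddle point has a C1-C8 distance of 2.02 Å at the transition state. On this length, the forecast of 2.20 Å for C1-C8 was 0.18 Å too long.

Where is the hydrogen? It stands between oxygen and carbon, with an H5-O5 distance of 1.27 Å and a C1-H5 distance of 1.43 Å. The forecast of 1.20 Å for H5-O5 was 0.07 Å too short, which counts as a hit.

What do the bond orders add? The computed values include a C1-C8 bond order of 0.44 and an H5-O5 bond order of 0.32. The new bond to carbon shows a C1-H5 bond order of 0.26, and the carbonyl in the making shows a C8-O5 bond order of 1.09.

How far has each bond come? In shares of the change, C1-C8 has made 54% of its change in bond order, and H5-O5 has made 62% of its change in bond order. For the forming bond, C1-H5 has made 27% of its change in bond order. On average the three forming and breaking bonds stand at 48% of their change in bond order. As to the look of the saddle point, the blind forecast that the transition state would be central holds: the transition state is central.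

How do the two sides compare in energy? The calculation gives a -2.8 kcal/mol reaction energy. The way back has a reverse barrier above the separate products that comes to 81.0 kcal/mol.

How high is the climb in the forward direction? The saddle point stands as a 78.2 kcal/mol barrier above the reactant. Set against that number, the blind forecast of 76.0 kcal/mol for the barrier was 2.2 kcal/mol too low.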